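A: What the forecaster could see was the pair of drawn structures, `[H]/[N:5]=[CH:8]/OCC=O` and `O=CC[O+]=[C-:8][NH2:5]`, the list of bonds that change, the method and the medium. What it could not see was any energy, any length, any bond order.

B: And the drawn structures say what, read plainly?

A: H8 sits on C8 in the reactant and on N5 in the product. C8-H8 breaks, N5-H8 forms. The product is drawn with a formal negative charge on C8 and a formal positive charge on the ether oxygen next to it. The three reacting atoms make a ring of three atoms at the transition state.

B: How did the forecaster get from there to a barrier?

A: The forecaster pictured H8 bridging C8 and N5 in a tight arrangement. It reasoned that both partial bonds to the migrating hydrogen would be long. The forecaster thought the cost would come from bending the hydrogen away from its carbon and from poor overlap with the nitrogen lone pair. It expected the lone pair of the neighbouring oxygen to ease the climb by supporting the orbital that empties on C8.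

B: And the position of the saddle point?

A: The forecaster assumed a product well above the reactant in energy, and it concluded that the transition state should look like the product. It expected the breaking bond to be stretched well past its normal length and the forming one to be still noticeably long.

B: Then the geometry. Where does H8 start?

A: The optimised reactant has a C8-H8 distance of 1.10 Å at the reactant end of the path, and the saddle point has a C8-H8 distance of 1.29 Å at the transition state. On that bond, the forecast of 1.33 Å for C8-H8 is 0.04 Å longer than the calculated value and counts as a hit.

B: The other side of the bridge?

A: There the calculation finds an N5-H8 distance of 1.31 Å, on the way to an N5-H8 distance of 1.02 Å at the product end of the path. The blind forecast of 1.26 Å for N5-H8 at the transition state is 0.05 Å shorter than the calculated value and counts as a hit.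

B: Lengths alone do not tell me how far each bond has come. What is the yardstick?

A: A word on definitions: bond orders are Wiberg bond orders in the IAO basis and charges are IAO charges, at B3LYP-D3(BJ)/def2-SVP. By that yardstick, C8-H8 stands at 47% of its change in bond order at the transition state, and N5-H8 stands at 43% of its change in bond order. The bond between the two heavy atoms appears as N5-C8 with a bond order of 1.49.

B: And averaged?

A: In the calculation, the two forming and breaking bonds have made 45% of their change in bond order on average. As to where the saddle point lies, the blind forecast that the transition state would be late does not hold: the transition state is central.

B: Now the height. Counted from where, and how?

A: The convention is this: barriers are counted from the minimum at the reactant end of the path; unless something else is named they are given in electronic energy, in the gas phase, at ωB97M-V/def2-TZVP//B3LYP-D3(BJ)/def2-SVP. The hydrogen shift then faces an 81.2 kcal/mol barrier in electronic energy above the minimum at the reactant end of the path at ωB97M-V/def2-TZVP//B3LYP-D3(BJ)/def2-SVP in the gas phase.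

B: Against the figure given blind?

A: For the height, the blind forecast of 62.0 kcal/mol for the barrier in electronic energy above the minimum at the reactant end of the path at ωB97M-V/def2-TZVP//B3LYP-D3(BJ)/def2-SVP in the gas phase lies 19.2 kcal/mol under the calculated value.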